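Groups at the reacting atoms come first, so here is the drawing: `C1COC(/[CH:7]=[CH:4]/[CH2:1][B:5]2OCCO2)O1>>C1COC([C@@H:7]([CH:4]=[CH2:1])[B:5]2OCCO2)O1`. The step drawn here, read from left to right, is a 1,3-borotropic shift of an allylboron compound. B5 sits in a five-membered ring with two oxygens and two carbons, and beyond its two ring oxygens it carries one carbon, the methylene C1. C1 bears two hydrogens and is joined to C4. C4 and C7 are the two carbons of the double bond, each with one hydrogen, and the drawing has that double bond trans, with C1 on one side and the dioxolane on the other. The dioxolane is a second five-membered ring, attached to C7 through its carbon between the two oxygens, and that ring carbon has one hydrogen. So boron and the dioxolane start at opposite ends of a three-carbon chain, C1, C4, C7. No charges are drawn, and the reactant has no stereocentre as drawn. Neither ring has a bond that changes: both stand the same on the two sides of the arrow. B5-C7 forms and B5-C1 breaks, so one boron-carbon bond is exchanged for another. C1-C4 rises to a double bond and C4-C7 drops to a single bond. No hydrogen changes its carbon, and the two structures are isomers. New in the product `[CH2:1]=[CH:4][C@@H:7]([B:5]1OCCO1)C1OCCO1`: C7 now bears boron, the dioxolane, C4 and one hydrogen, and it is a stereocentre, drawn as one configuration. C4 and C1 are now a terminal vinyl group. Both barriers are electronic energies in the gas phase, counted from the reactant at its lowest located minimum, on geometries from B3LYP-D3(BJ)/def2-SVP. 41.7 kcal/mol at B3LYP/def2-SVP, 38.6 kcal/mol at B3LYP-D3(BJ)/def2-SVP: this step's barrier moves by -3.1 kcal/mol between the two. Of its class 131 steps are computed alike: for them that move has a median of -2.2 kcal/mol, and eight of ten lie between -3.0 kcal/mol and -1.4 kcal/mol: this step lies under the lower end of that span. The barrier at B3LYP/def2-SVP with the class's median added came within 0.8 kcal/mol of the barrier at B3LYP-D3(BJ)/def2-SVP in eight of ten or more of these steps: allow for as much on a next step of the class. On this step itself 41.7 kcal/mol with the median added gives 39.5 kcal/mol, 0.9 kcal/mol from the 38.6 kcal/mol at B3LYP-D3(BJ)/def2-SVP: outside that allowance; with nothing added the two barriers lie 3.1 kcal/mol apart; this step is one of the 131 steps counted.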